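Read off `C[N:2]([C:4]#N)[C:6](O)=[O:8]>>C/[N:2]=[C:6](\O)[O:8][C:4]#N`, the reacting atoms carry these groups: N2 has a methyl group, C4 is the carbon of a cyano group, and C6 is a carboxyl carbon with a hydroxyl group beside its carbonyl oxygen O8. What changes in this step is this: a carbon-oxygen bond forms, a carbon-nitrogen bond breaks, a carbon-nitrogen single bond becomes a double bond and a carbon-oxygen double bond becomes a single bond; the class of this step holds steps that start from one molecule, taken from two public data sets and computed anew, that share one pattern of such changes with it. In the steps of one class the same bonds change and the same ones share an atom; the members have at most 10 non-hydrogen atoms.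

The reactant is a carbamic acid in which N2 is bonded to three carbons: the methyl carbon, the cyano carbon C4 and the carboxyl carbon C6. No atom is drawn with a formal charge. C4 has a triple bond to its unlabelled nitrogen and a single bond to N2. O8 is bonded to C6 alone, and C6 carries N2, O8 and the hydroxyl oxygen. The four reacting atoms lie along one chain, running from C4 through N2 and C6 to O8. The two ends of that chain become bonded: C4-O8 forms and N2-C4 breaks. N2-C6 rises to a double bond, and C6-O8 drops to a single bond. At the saddle point, N2, C4, O8 and C6 form a ring of four atoms. In the product the cyano group sits on O8, an oxygen now bridging C6 and C4, and N2 bears the methyl group and its double bond to C6.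

The geometries come from B3LYP-D3(BJ)/def2-SVP; the barriers, electronic energies in the gas phase, count from the minimum at the reactant end of the path. +0.8 kcal/mol: by so much this step's barrier moves from B3LYP/def2-SVP, 63.2 kcal/mol, to B3LYP-D3(BJ)/def2-SVP, 64.0 kcal/mol. Among the 122 steps of its class computed alike the median move is +0.3 kcal/mol; between -0.5 kcal/mol and +1.0 kcal/mol lie eight of ten: this step lies inside that span. The class's median move is small, +0.3 kcal/mol, so it is the allowance that counts; the barrier at B3LYP-D3(BJ)/def2-SVP of a next step computed alike is estimated by its barrier at B3LYP/def2-SVP with the class's median added, give or take 0.8 kcal/mol: the sum lay that near in eight of ten or more of the steps counted. With nothing added this step's barriers at B3LYP/def2-SVP and at B3LYP-D3(BJ)/def2-SVP lie 0.8 kcal/mol apart; with the median added the sum reads 63.5 kcal/mol and misses by 0.5 kcal/mol: within the allowance. This step belongs to the 122 steps counted.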